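Note to self on this one. The forecaster could see the structures and the list of bonds that change, and it could see no number from the calculation. Here is the reaction as drawn: `Nc1nc([O-])c2cc([S@+:8](c3ccc4ccccc4c3)[O-:3])ccc2n1.C[CH2:6][Br:7]>>C[CH2:6][O:3][S@@+:8](c1ccc2ccccc2c1)c1ccc2nc(N)nc([O-])c2c1.[Br-:7]`.

Reading the drawing first. In the substrate, S8 is bonded to O3, to a naphthalene ring and to the benzene ring of a fused bicyclic system. The other ring of that system holds two nitrogens, with an amino group on the carbon between them and a negatively charged oxygen on a ring carbon. S8 carries a formal positive charge and O3 a formal negative one. The bromoethane brings its methylene carbon C6, bonded to Br7. O3-C6 forms and C6-Br7 breaks, which leaves bromide as the second product. In the other product, O3 is bonded to both S8 and C6 and has lost its formal charge.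

The drawing shows an SN2 attack on an alkyl halide by an anion.

Now the forecast. The forecaster judged O3 to be a weak nucleophile because the polarized sulfur-oxygen bond would hold its electron density tightly. It reasoned that alkylation at O3 would give a high-energy positive sulfur centre. The forecaster thought the remote ring oxygen would help by donating electron density through the ring. It argued that this oxygen was too far away to act like a true anionic nucleophile. The barrier should then lie above that of a true anionic oxygen attack and below that of a fully neutral charge-separating reaction. The forecaster inferred a fairly late transition state from a product that should be less stable than the reactants or at best modestly favoured. At that transition state the carbon-bromine bond should be strongly stretched and the O3-C6 bond should be fairly short.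

Over to the calculation. Energies are gas-phase free energy (low modes treated after Grimme, at 298 K and 1 atm), counted from the partners' complex, save where noted. A neural network potential named OrbMol v2 provided both energies and geometries.

How high is the climb? For this step the computation gives a 26.3 kcal/mol barrier. The blind guess of 26.0 kcal/mol for the barrier turned out 0.3 kcal/mol too low. The barrier rests on a single starting conformer.

Next, the saddle point itself. Charges and Wiberg bond orders are those of GFN2-xTB. The computed structure shows an O3-C6 bond order of 0.40 in the transition state, a C6-Br7 bond order of 0.42 and an S8-O3 bond order of 1.49. On the two partners, the bromoethane has taken up charge at the saddle point, and the substrate has given up charge at the saddle point.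

Then the lengths, bond by bond, with the breaking bond up now. The reactant picture has C6-Br7 of length 1.97 Å in the path's first minimum. The saddle point has a C6-Br7 distance of 2.63 Å in the transition state. The guess of 2.45 Å for C6-Br7 came out 0.18 Å too short.

Last, the forming bond. The product picture has O3-C6 of length 1.46 Å at the path's end. The saddle point has O3-C6 at 1.90 Å at the saddle point. The forecast of 1.98 Å for O3-C6 came out 0.08 Å too long. The potential aims to copy ωB97M-V/def2-TZVPD.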